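`CC(C)(C)[C@@H:7]1[CH:1]=[CH:8][CH2:3][S:9]1(=O)=O>>CC(C)(C)/[CH:7]=[CH:1]/[CH:8]=[CH2:3].O=[S:9]=O`

`O=[N+]([O-])[C@@H:7]1[CH:1]=[CH:8][CH2:3][S:9]1(=O)=O>>O=[N+]([O-])/[CH:7]=[CH:1]/[CH:8]=[CH2:3].O=[S:9]=O`

The pair shown is made of two reactions of a single class: from left to right as drawn, a cheletropic loss of sulfur dioxide from a 3-sulfolene to a diene each time.

One group is changed between the two: in the tert-butyl member a tert-butyl group stands on C7, and in the nitro member a nitro group stands there. On the left-hand side of each reaction is one molecule, a five-membered ring of the atoms C7, C1, C8, C3 and S9, with two oxygen atoms on S9 and a double bond between C1 and C8. On the right-hand side of each are two molecules: sulfur dioxide, which holds S9 and its two oxygen atoms, and an open-chain diene whose four carbon atoms run C7, C1, C8, C3. Two bonds break, C7-S9 and C3-S9, and the ring is gone with them. C7-C1 rises to a double bond, C8-C3 rises to a double bond, and C1-C8 drops to a single bond. The changed group sits directly on C7, one of the atoms whose bonds change, on both sides of the reaction: in the ring C7 is bonded to S9, and in the diene C7 is the chain end that carries the group, with C3 as the methylene end.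

Which member has the lower, that is the more negative, reaction energy is said only for differences above 1.0 kcal/mol; neither the kind of energy nor the medium changes: each number is an electronic reaction energy in the gas phase; the structures of reactants and products were optimised once, at B3LYP-D3(BJ)/def2-SVP, and both levels use them; right-hand side less left-hand side, taken between the separate, relaxed molecules of the two sides: that is either member's reaction energy.

At M06-2X/def2-TZVP the reaction energy of the tert-butyl member is 15.4 kcal/mol and that of the nitro member 7.9 kcal/mol; the nitro member's reaction energy is the lower of the two, by 7.5 kcal/mol.

The tert-butyl member's reaction energy at ωB97M-V/def2-TZVP amounts to 16.0 kcal/mol, the nitro member's to 9.1 kcal/mol; the nitro member's reaction energy is the lower of the two, by 6.9 kcal/mol.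

On paper, the nitro member's reaction forwards and the tert-butyl member's backwards add up to an exchange, whose energy is the nitro member's reaction energy less the tert-butyl member's.

As the level changes, the tert-butyl member's reaction energy shifts by +0.6 kcal/mol, the nitro member's by +1.2 kcal/mol; with its sign, the difference is -7.5 kcal/mol before and -6.9 kcal/mol after the change, 0.6 kcal/mol apart.

From 293 reactions of this class 397 pairs were formed and counted: a reaction energy shifts by 0.9 kcal/mol in the median, a difference by 0.2 kcal/mol (sizes only); eight in ten differences change by 0.5 kcal/mol at most; for the 300 pairs that can be ranked at M06-2X/def2-TZVP, the ranking at ωB97M-V/def2-TZVP is the same in 285, reversed in none and too close to call in 15; this pair was itself counted.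

If the pair is a new one of this class, the difference at M06-2X/def2-TZVP is kept as the estimate at ωB97M-V/def2-TZVP, with 0.5 kcal/mol either way covering eight cases out of ten; of the 300 ranked pairs the ranking survives in 285; for a single reaction energy the median shift is 0.9 kcal/mol, two times the difference's 0.2 kcal/mol or more; the 0.5 kcal/mol reflects how the differences scatter, not how accurate either level is.

In this pair the difference changes by 0.6 kcal/mol, outside the rule's 0.5 kcal/mol; and the nitro member keeps the lower reaction energy from M06-2X/def2-TZVP to ωB97M-V/def2-TZVP.

How often such an estimate holds was counted on some computed cases of the class; for further cases it may hold less often.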